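Two aldehyde groups and two methyl groups are the first things I look at in this reaction: `C[C:4](C)(C[CH:2]=O)[CH:8]=O>>C[C:4]1(C)C[C:2]1=O.O=[CH2:8]`. C4 is a quaternary carbon. It carries both methyl groups, the aldehyde carbon C8 and a methylene group, and that methylene leads on to the second aldehyde carbon, C2, which carries H2. On the right of the arrow, C2 has kept its oxygen and sits in a three-membered ring with C4 and the methylene carbon. That ring is a cyclopropanone with both methyl groups still on C4. C8 has also kept its oxygen and leaves as formaldehyde, now carrying the former H2. So two bonds form, C8-H2 and C4-C2, and two break, C2-H2 and C4-C8. Put in plain bench terms, H2 moves from one aldehyde carbon to the other, and C4 swaps C8 for C2 as a partner. The reacting atoms C2, H2, C8 and C4 form a ring of four atoms at the transition state.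

From the structures, the forecaster reasoned that a swap through one cyclic transition state would be disfavoured by orbital symmetry. It argued that building the three-membered ring and giving up a strong carbon-carbon bond would add to the cost. The forecaster thought the two methyl groups on C4 would help a little but could not make up for all that. It expected the barrier to carry all of these costs and the step to end uphill. The forecaster reasoned that an uphill step building a strained-looking small ring should have a transition state like the products, and it judged that the transition state would come late. The forecaster reasoned that the tertiary centre at C4 would assist the cleavage of C4-C8. It expected that bond to change before C8-H2, since a hydrogen arriving at a carbonyl carbon should stay incomplete until that carbon had pyramidalized. The forecaster pictured a single transition state with no intermediate, and it concluded that the path would run in one stage.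

Now for the calculation, and first the terms on which its numbers are given. For everything that follows, the level is B3LYP-D3(BJ)/def2-SVP in the gas phase and the energies are given in electronic energy, unless something else is named; a barrier is counted from the minimum at the reactant end of the path. Bond orders are Wiberg bond orders in the IAO basis.

Where along the path does the transition state lie? The transition state comes at 65% of the stretch of the path in which the bonds change. How far has H2 got on its way from C2 to C8 there, and how far has C4 got in swapping C8 for C2? In the calculation, at 65% of the stretch of the path in which the bonds change the electronic energy at B3LYP-D3(BJ)/def2-SVP in the gas phase is 87.6 kcal/mol above the minimum at the reactant end of the path, with C8-H2 at 1.25 Å (bond order 0.58), C4-C2 at 1.87 Å (0.44), C2-H2 at 1.47 Å (0.29), C4-C8 at 2.37 Å (0.26). How do the two bonds that break compare at this point? C4-C8 and C2-H2 are about equally far along at the transition state.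

What does this top cost? The climb comes out as a barrier in electronic energy above the minimum at the reactant end of the path at B3LYP-D3(BJ)/def2-SVP in the gas phase that comes to 87.6 kcal/mol. Next to that figure stands a barrier in electronic energy above the minimum at the reactant end of the path at ωB97M-V/def2-TZVP//B3LYP-D3(BJ)/def2-SVP in the gas phase that comes to 94.4 kcal/mol. On the height, the blind forecast of 75.0 kcal/mol for the barrier in electronic energy above the minimum at the reactant end of the path at B3LYP-D3(BJ)/def2-SVP in the gas phase came out 12.6 kcal/mol too low. For the place of the top on the path, the blind forecast that the transition state would be late holds: judged by how far the bond changes have come, the transition state is late.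

Do the bonds change together or one after the other? The forecast that C4-C8 would change before C8-H2 along the path has the numbers leaning in its favour: the bond orders at the transition state put C4-C8 ahead, though its lead is not wide enough on every measure for a firm call. And the shape of the path as a whole? The forecast that the path would run in one stage holds: the path runs in one stage.

Past the top, the two bonds to watch are C4-C2, the new bond that closes the three-membered ring, and C8-H2, the new bond that gives formaldehyde its second hydrogen. The two bonds that break are worth a glance at the same place, since the reader can set their numbers beside those at the top. Then at 100% of the stretch of the path in which the bonds change the electronic energy at B3LYP-D3(BJ)/def2-SVP in the gas phase is 65.9 kcal/mol above the minimum at the reactant end of the path, with C8-H2 at 1.13 Å (bond order 0.89), C4-C2 at 1.56 Å (0.86), C2-H2 at 2.11 Å (0.02), C4-C8 at 2.63 Å (0.05). The point at 100% of that stretch is not the path's end: its energy stands 25.0 kcal/mol above the minimum at the product end of the path. The step carries a 40.9 kcal/mol reaction energy in electronic energy between the minima at the two ends of the path at B3LYP-D3(BJ)/def2-SVP in the gas phase.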